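Start with the groups that the drawing puts on and next to the reacting atoms: `COc1ccc(-c2cc[n:7][c:9]([N:8]=[N+:3]=[N-:5])c2)cc1>>COc1ccc(-c2cc[n:7]3[c:9](c2)[n:8][n:3][n:5]3)cc1`. The step drawn here, read from left to right, is an azide-tetrazole ring closure. What stands on the left? You have a pyridine ring whose nitrogen, N7, is bonded to C9, and C9 carries an azide group, a chain of three nitrogens. N8 is the chain atom bonded to C9, N3 is the middle atom with a formal plus charge, and N5 is the chain end with a formal minus charge. N7 bears no substituent. The ring carbon across from N7 bears a para-methoxyphenyl group. What stands on the right? You have an isomer of that molecule, now bicyclic: a six-membered ring fused to a five-membered ring of four nitrogens and one carbon, with no formal charges drawn. Which bond is new? N7-N5 forms, and it joins the chain end to the pyridine nitrogen. Which bond is gone? None is drawn as broken. What happens to the bonds of the chain? C9-N8, drawn single on the left, gains double-bond character as a bond of the new ring. N8-N3 and N3-N5, both drawn double on the left, are aromatic ring bonds on the right. N7 and C9 are the two atoms that the fused rings share. All energies are electronic energies in the gas phase; only the level of the energy changes: the geometries are those of B3LYP-D3(BJ)/def2-SVP; a reaction energy is the difference between the reactant and the product, each at its lowest located minimum. From B3LYP/def2-SVP to B3LYP-D3(BJ)/def2-SVP this step's reaction energy goes from 1.9 kcal/mol to 1.1 kcal/mol, a shift of -0.8 kcal/mol. For this class (401 counted steps), shifts run from -1.2 kcal/mol to -0.3 kcal/mol in eight cases of ten, with a median of -0.8 kcal/mol; this step, one of those counted, lies inside that span. On a further step of the class, the estimate of the reaction energy at B3LYP-D3(BJ)/def2-SVP is the value at B3LYP/def2-SVP less 0.8 kcal/mol; the margin is 0.5 kcal/mol (how far the span above reaches from its median); that margin is on the change of level alone. On this step 1.9 kcal/mol less 0.8 kcal/mol gives 1.1 kcal/mol, which is the value computed at B3LYP-D3(BJ)/def2-SVP to the tenth. This step's reaction energy is better taken from ωB97M-V/def2-TZVP, which on the same geometries gives -4.5 kcal/mol. In electronic energy the step is therefore downhill, not uphill.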